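Start with the drawing, and read the groups at the reacting atoms: `CC[CH2:7][C:9]1([N+:8](=[O:2])[O-:1])CCCC1>>CC[CH:7]=[C:9]1CCCC1.[N:8](=[O:2])[OH:1]`. As drawn, from left to right, this step is a five-centre loss of nitrous acid from a nitroalkane. What sits on C9? It is a carbon of a five-membered ring: two of its bonds go to ring methylene carbons, one goes to the nitro nitrogen N8 and one to C7, and it carries no hydrogen. And next door? C7 is a methylene carbon bearing an ethyl group, and one of its two hydrogens is named H7. The nitro group, drawn with a positive charge on N8, has a double bond to O2 and a single bond to O1, which carries the negative charge. Which bonds change? The C7-H7 bond breaks, and the new H7-O1 bond forms. The C9-N8 bond breaks in the same step, which parts the nitrogen and its two oxygens from the ring carbon. What is new in the products? The hydrocarbon has a C7-C9 double bond, with C7 now bearing the ethyl group and one hydrogen, and in the other product O1 bears the former H7. On geometries from B3LYP-D3(BJ)/def2-SVP throughout: electronic energies in the gas phase, with barriers from the reactant at its lowest located minimum. This step's barrier is 42.0 kcal/mol at B3LYP-D3(BJ)/def2-SVP and 45.5 kcal/mol at ωB97M-V/def2-TZVP: it moves by +3.5 kcal/mol. In its class, 94 steps computed alike, the same change comes to +3.1 kcal/mol in the median and to between +2.5 kcal/mol and +4.5 kcal/mol in eight of ten: this step lies inside that span. In eight of ten or more of these steps the class's median, added to the barrier at B3LYP-D3(BJ)/def2-SVP, gave the barrier at ωB97M-V/def2-TZVP to within 1.4 kcal/mol: on a next step of the class computed alike allow for that much. The bare distance between this step's two barriers is 3.5 kcal/mol; the class's median added gives a sum of 45.1 kcal/mol, 0.4 kcal/mol away: within the allowance. This step does not belong to the 94 steps counted.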